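The ring of atoms in which the bonds change has five members at the transition state, endo in shape, and it belongs to the reaction `[CH2:6]=[S+:8][O-:1].C[C:4](C)=[CH:9]C(F)(F)F>>C[C:4]1(C)[CH2:6][S:8][O:1][C@H:9]1C(F)(F)F`. Three of those atoms come from `[CH2:6]=[S+:8][O-:1]`: the methylene carbon C6, the sulfur S8 and the oxygen O1, strung in a chain with S8 in the middle. As drawn, this partner has a double bond from C6 to S8, a single bond from S8 to O1, a formal positive charge on S8 and a formal negative charge on O1. The other two atoms come from `C[C:4](C)=[CH:9]C(F)(F)F`, and they are the ends of its carbon-carbon double bond: C4 bears two methyl groups, and C9 bears one hydrogen and the trifluoromethyl group.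

The product `C[C:4]1(C)[CH2:6][S:8][O:1][C@H:9]1C(F)(F)F` shows how the two partners join: the ends of the chain meet the ends of the double bond, C6 at C4 and O1 at C9. C6-C4 forms and O1-C9 forms, so two new bonds close the ring. C6-S8 drops to a single bond, and C4-C9 drops to a single bond. S8-O1 is drawn single on both sides of the arrow. The formal charges on S8 and O1 are gone in the drawn product, a neutral five-membered ring of C4, C6, S8, O1 and C9. Going round that ring, C4 carries its two methyl groups and is bonded to C6 and C9, C6 is a methylene between C4 and S8, and O1 links S8 to C9. The drawn product has one stereocentre, C9, which bears the trifluoromethyl group. What remains is the height of the barrier through this saddle point.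

Energies are electronic, at B3LYP-D3(BJ)/def2-SVP; the barrier is counted from the complex of the two partners; each number in a solvent rests on single points at the gas-phase geometries and is set against the gas phase; 0.5 kcal/mol or less counts as about the same. The calculation gives this step a barrier of 18.5 kcal/mol in the gas phase. In the conductor-like model acetonitrile raises the barrier by 0.8 kcal/mol and toluene raises it by 0.4 kcal/mol: the second counts as about the same as in the gas phase. In SMD acetonitrile lowers the barrier by 0.3 kcal/mol and toluene lowers it by 0.5 kcal/mol: both count as about the same as in the gas phase. For acetonitrile SMD leaves the barrier 1.1 kcal/mol below the conductor-like model's, the larger of the two gaps between the models. Charges are IAO charges. The labelled atoms are C6, S8 and O1 of the chain and C4 and C9 of the carbon-carbon double bond; at them C6-C4 and O1-C9 form, and C6-S8 and C4-C9 drop to single bonds. Signs aside, the labelled atoms bear 0.58 e less charge at the transition state than at the reactant end of the path. Of every 100 steps computed alike whose labelled atoms bear over 0.10 e less charge, signs aside, at the transition state, acetonitrile in the conductor-like model lowers the barrier in 31, leaves it about the same in 35 and raises it in 34: this step is one of the 34 with the higher barrier; in SMD acetonitrile leaves this step's barrier about the same. The def2-SVP basis is too small for the bonds of oxidised sulfur. On the same geometries the more reliable ωB97M-V/def2-TZVP gives this step a gas-phase barrier of 28.2 kcal/mol.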